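`C[Si](C)(C)C[c:5]1[n:1][s:8][c:6](=O)[o:7]1`

A trimethylsilylmethyl group sits on C5, which is bonded to N1 and O7 in the ring. C6 carries a carbonyl oxygen and is bonded to O7 and S8, and S8 is bonded to N1. The reactant ring is five-membered. Here is the step with its labels: `C[Si](C)(C)C[c:5]1[n:1][s:8][c:6](=O)[o:7]1>>C[Si](C)(C)C[C:5]#[N+:1][S-:8].O=[C:6]=[O:7]`.

As drawn, from left to right, this step is a loss of carbon dioxide from a 1,3,4-oxathiazol-2-one to a nitrile sulfide.

Two bonds break, C5-O7 and S8-C6, and no new bond forms. On the right, C5-N1 is drawn as a triple bond and C6-O7 as a double bond.

The forecaster reasoned that the group on C5 would lower the barrier only marginally because it would stand one carbon away. The forecaster expected no relief from opening the ring. The forecaster reasoned that carbon dioxide would give a strong driving force. Against that, it reasoned that the nitrile sulfide would be a high-energy end point with a weak nitrogen-sulfur bond. The stabilisation of the ring was expected to go unrecovered. The forecaster concluded that the step would be uphill in pure electronic energy.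

Now the height of the climb. Barriers are counted from the reactant at its lowest located minimum; unless something else is named they are given in electronic energy, in the gas phase, at ωB97M-V/def2-TZVP//B3LYP-D3(BJ)/def2-SVP. The calculation gives a 36.7 kcal/mol barrier in electronic energy above the reactant at its lowest located minimum at ωB97M-V/def2-TZVP//B3LYP-D3(BJ)/def2-SVP in the gas phase. The blind forecast of 32.0 kcal/mol for the barrier in electronic energy above the reactant at its lowest located minimum at ωB97M-V/def2-TZVP//B3LYP-D3(BJ)/def2-SVP in the gas phase came out 4.7 kcal/mol too low.

How much of that number depends on the level? Level by level, on the geometries optimised at B3LYP-D3(BJ)/def2-SVP, the saddle point's and those of the minima on both sides, the barrier in electronic energy above the reactant at its lowest located minimum in the gas phase comes to 30.8 kcal/mol at B3LYP-D3(BJ)/def2-SVP, 30.9 kcal/mol at B3LYP-D3(BJ)/6-31G(d), 36.2 kcal/mol at PBE0-D3(BJ)/def2-SVP, 36.3 kcal/mol at ωB97X-D/def2-SVP and 36.7 kcal/mol at ωB97M-V/def2-TZVP. Three shifts go with that comparison. Set against B3LYP-D3(BJ)/def2-SVP, B3LYP-D3(BJ)/6-31G(d)//B3LYP-D3(BJ)/def2-SVP moves the barrier, counted from the reactant at its lowest located minimum, by 0.1 kcal/mol, which counts as about the same, both in electronic energy in the gas phase. Then the two other functionals. Set against B3LYP-D3(BJ)/def2-SVP, PBE0-D3(BJ)/def2-SVP//B3LYP-D3(BJ)/def2-SVP raises the barrier, counted from the reactant at its lowest located minimum, by 5.4 kcal/mol, both in electronic energy in the gas phase. Set against B3LYP-D3(BJ)/def2-SVP, ωB97X-D/def2-SVP//B3LYP-D3(BJ)/def2-SVP raises the barrier, counted from the reactant at its lowest located minimum, by 5.5 kcal/mol, both in electronic energy in the gas phase.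

Solvent comes last, two continuum solvents with two models each. One solvent first. Going from the gas phase to a conductor-like polarizable continuum model of toluene at B3LYP-D3(BJ)/def2-SVP, in electronic energy, lowers the barrier, counted from the reactant at its lowest located minimum, by 1.7 kcal/mol. Going from the gas phase to the SMD (solvation model based on density) continuum model of toluene at B3LYP-D3(BJ)/def2-SVP, in electronic energy, lowers the barrier, counted from the reactant at its lowest located minimum, by 2.1 kcal/mol. Then the second solvent. Going from the gas phase to a conductor-like polarizable continuum model of acetonitrile at B3LYP-D3(BJ)/def2-SVP, in electronic energy, lowers the barrier, counted from the reactant at its lowest located minimum, by 3.2 kcal/mol. Going from the gas phase to the SMD (solvation model based on density) continuum model of acetonitrile at B3LYP-D3(BJ)/def2-SVP, in electronic energy, lowers the barrier, counted from the reactant at its lowest located minimum, by 3.5 kcal/mol.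

Where does the step lead? The path closes with a reaction energy of 14.7 kcal/mol in electronic energy between the minima at the two ends of the path at ωB97M-V/def2-TZVP//B3LYP-D3(BJ)/def2-SVP in the gas phase. The geometry's own level has a reaction energy of 7.1 kcal/mol in electronic energy between the minima at the two ends of the path at B3LYP-D3(BJ)/def2-SVP in the gas phase. The separate molecules have a reaction energy of 20.4 kcal/mol in electronic energy between the separate, relaxed molecules of the two sides at ωB97M-V/def2-TZVP//B3LYP-D3(BJ)/def2-SVP in the gas phase. The blind forecast of 6.0 kcal/mol for the reaction energy in electronic energy between the separate, relaxed molecules of the two sides at ωB97M-V/def2-TZVP//B3LYP-D3(BJ)/def2-SVP in the gas phase came out 14.4 kcal/mol too low.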